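`CS[C:8](=[S:9])[O:3][c:6]1cccc(-c2c(F)c(F)c(F)c(F)c2F)c1`

C6-S9 and C6-O3 are the two bonds that have to change in `CS[C:8](=[S:9])[O:3][c:6]1cccc(-c2c(F)c(F)c(F)c(F)c2F)c1>>CS[C:8]([S:9][c:6]1cccc(-c2c(F)c(F)c(F)c(F)c2F)c1)=[O:3]`: C6-S9 forms and C6-O3 breaks. As drawn, from left to right, this step is a 1,3 shift of an aryl group from oxygen to sulfur in O-aryl thiono compounds. C6 is the ring carbon that carries the oxygen on the left and the sulfur on the right, and the pentafluorophenyl group stands meta to it on that same ring. C8 keeps its methylthio group and stays bonded to both O3 and S9 from one side of the arrow to the other. O3-C8 rises to a double bond and C8-S9 drops to a single bond, which turns a thiocarbonyl into a carbonyl.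

Looking at that drawing, I have four questions. How stretched are the two bonds at the transition state? Where between the two drawn structures does the saddle point lie? What happens to the charge on the atoms involved? And what does the whole thing cost, and where does it end?

Take the geometry: the optimised saddle point has 2.31 Å for C6-S9 and 1.86 Å for C6-O3 at the transition state. For scale, the two ends of the path offer a C6-O3 distance of 1.39 Å at the reactant end of the path and a C6-S9 distance of 1.78 Å at the product end of the path. Bond orders are Wiberg bond orders in the IAO basis and charges are IAO charges, at B3LYP-D3(BJ)/def2-SVP. In those terms the saddle point carries a bond order of 0.52 for C6-S9 at the transition state and a bond order of 0.43 for C6-O3. C6-S9 has covered 51% of the way to its product bond order, and C6-O3 has covered 55% of the way to its product bond order. C6-O3 and C6-S9 are about equally far along at the transition state. The calculation gives a synchronicity of 0.97 at the transition state, and this is a central transition state. The path runs in one stage.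

Next, the charges. O3 holds -0.29 e on O3 at the reactant end of the path and -0.37 e on O3 at the transition state. S9, the atom picking up the ring carbon, holds -0.15 e on S9 at the reactant end of the path and -0.04 e on S9 at the transition state. C6 itself holds 0.20 e on C6 at the reactant end of the path and 0.16 e on C6 at the transition state.

Now for the cost. The setting, unless another is named: electronic energy with zero-point energy, ωB97M-V/def2-TZVP//B3LYP-D3(BJ)/def2-SVP, the gas phase, with a barrier measured from the reactant at its lowest located minimum. The climb comes out as a 39.7 kcal/mol barrier at ωB97M-V/def2-TZVP//B3LYP-D3(BJ)/def2-SVP in the gas phase, in electronic energy with zero-point energy, above the reactant at its lowest located minimum. And with a solvent model around the molecule? Going from the gas phase to the SMD (solvation model based on density) continuum model of acetonitrile at B3LYP-D3(BJ)/def2-SVP, in electronic energy, raises the barrier, counted from the reactant at its lowest located minimum, by 1.2 kcal/mol. Where does the step end? The computed profile closes with a reaction energy of -15.1 kcal/mol at ωB97M-V/def2-TZVP//B3LYP-D3(BJ)/def2-SVP in the gas phase, in electronic energy with zero-point energy, between the reactant and the product, each at its lowest located minimum.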